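I start where the forecaster started. It saw the structures, the bonds that change, the level and the medium. It saw no number of the calculation. I take the same view and read the step from its drawing: `C/[N:1]=[C:2](\c1ccncc1)[N:3]=[N+:6]=[N-:4]>>C[n:1]1[c:2](-c2ccncc2)[n:3][n:6][n:4]1`.

I go through the left side atom by atom. N1 carries the methyl group and a double bond to C2. C2 carries the pyridine ring and the azide arm. That arm runs N3, N6, N4, and N4 is its free end. Now the right side. The product holds a five-membered ring of four nitrogens and one carbon, and the pyridine ring hangs on its one carbon. I commit to the bond that closes it. N1-N4 forms. C2-N3 gains double-bond character. Two more bonds need watching: N1-C2 and N6-N4.

The step drawn here, read from left to right, is an azide-tetrazole ring closure.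

The forecaster's reasoning comes next, and I retell only its main line. The forecaster reasoned that the barrier would depend on how close N1 and N4 must come. It reasoned that the new bond and the new ring would then start to pay back the cost of bending the azide. The forecaster expected that bending to be the main cost. The forecaster assumed that a conformational cost would count into the barrier as well. The forecaster expected an early transition state because the ring should form strongly downhill once the atoms approach. It expected a long N1-N4 distance at the saddle. The forecaster thought the forming bond would be weakly developed there.

I turn to the calculation, one question at a time. Energies are given in enthalpy at ωB97M-V/def2-TZVP//B3LYP-D3(BJ)/def2-SVP in the gas phase, unless something else is named, and a barrier is counted from the reactant at its lowest located minimum.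

The two ends of the step come first. Between them lies a reaction energy in enthalpy between the separate, relaxed molecules of the two sides at ωB97M-V/def2-TZVP//B3LYP-D3(BJ)/def2-SVP in the gas phase that comes to -22.1 kcal/mol.

Next I check the saddle itself. The optimised structure has a single imaginary frequency of 283i cm-1. I also need the shape of the route: the path has a single stage.

How high is the climb? The ring closure faces a 13.0 kcal/mol barrier in enthalpy above the reactant at its lowest located minimum at ωB97M-V/def2-TZVP//B3LYP-D3(BJ)/def2-SVP in the gas phase. The blind forecast of 21.0 kcal/mol for the barrier in enthalpy above the reactant at its lowest located minimum at ωB97M-V/def2-TZVP//B3LYP-D3(BJ)/def2-SVP in the gas phase came out 8.0 kcal/mol too high.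

Now I go to the new bond. The saddle geometry has N1-N4 measuring 2.19 Å at the transition state. The forecast of 2.05 Å for N1-N4 came out 0.14 Å too short, which counts as a hit. In the closed ring I find N1-N4 measuring 1.35 Å at the product end of the path.

Then I move from geometry to electrons. The bond orders are of Wiberg's kind, in the IAO basis and the charges are IAO charges, at B3LYP-D3(BJ)/def2-SVP.

I begin with the two atoms that meet. The calculation places -0.31 e on N1 at the reactant end of the path, and then -0.24 e on N1 at the transition state. At the free end of the arm it places -0.12 e on N4 at the reactant end of the path, and then -0.07 e on N4 at the transition state.

How far have the bonds come at the saddle? The three bonds that only change order show C2-N3 with a bond order of 1.09, N1-C2 with a bond order of 1.74 and N6-N4 with a bond order of 2.21. The new bond shows N1-N4 with a bond order of 0.32. N1-N4 has made 23% of its change in bond order. As to where the saddle sits along the path, the blind forecast that the transition state would be early holds: the saddle point is early.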